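Start with what the drawing puts on the reacting atoms in `Cl[C:6]1=[CH:2][CH:8]=[CH:5]C1.N#C[C:4]#[CH:3]>>N#C[C:4]1=[CH:3][C@@H:5]2C[C@@:6]1(Cl)[CH:2]=[CH:8]2`: you find a chlorine on C6, a cyano group on C4, and one hydrogen each on C5 and C3. The step drawn here, read from left to right, is a Diels-Alder reaction with an alkyne as the dienophile. What do you have on the left? Two molecules. The diene `Cl[C:6]1=[CH:2][CH:8]=[CH:5]C1` is a chlorocyclopentadiene, a five-membered ring with the double bonds C6-C2 and C8-C5 and one methylene group as its saturated member. The dienophile `[CH:3]#[C:4]C#N` is cyanoacetylene, and its reacting bond is the triple bond C4-C3. And on the right? One molecule, `N#C[C:4]1=[CH:3][C@H:5]2[CH:8]=[CH:2][C@:6]1(Cl)C2`, a bicyclic compound with two double bonds in its rings. Which bonds are new? C6-C4 forms, and C5-C3 forms. A ring of six atoms closes, and the methylene group bridges it. Which bonds are gone? As drawn, no bond breaks; the remaining changes are changes of bond order. C6-C2 drops to a single bond, and C8-C5 drops to a single bond. C2-C8 rises to a double bond. C4-C3 drops to a double bond. What do the substituents sit on now? C6 and C5 are the two bridgehead carbons, which makes the chlorine a bridgehead substituent, next to the cyano-bearing C4.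

The two reaction energies told here are taken between the separate, relaxed molecules of the two sides, as the product side's energy less the reactant side's; the class is one in which two molecules become one; energies, geometries and harmonic frequencies alike come from B3LYP-D3(BJ)/def2-SVP, gas phase. This step's reaction energy: -37.1 kcal/mol in electronic energy, -32.7 kcal/mol with zero-point energy; the correction is +4.4 kcal/mol. The correction is a change in zero-point energy, the energy that every vibration keeps even at absolute zero: two molecules end as one, so free motion has turned into further vibrations, and the product side holds more zero-point energy. For the 22,029 computed steps of whatever class in which two molecules become one, the largest with 28 non-hydrogen atoms, the median correction is +4.5 kcal/mol, four in five from +3.4 kcal/mol to +5.6 kcal/mol; for a similar step of a class not counted here: add 4.5 kcal/mol to its electronic reaction energy; margin 1.1 kcal/mol. That margin comes from the classes counted, most of them cycloadditions, and holds less often outside them. +4.5 kcal/mol is the median correction of 121 counted steps of this one class; four in five of them lie from +3.7 kcal/mol to +5.2 kcal/mol; this step lies inside that range. On a further step of the class the estimate of the reaction energy with zero-point energy is its electronic reaction energy plus 4.5 kcal/mol, give or take 0.8 kcal/mol, as far as that range reaches from the median; the two margins come from how far the corrections scatter; the error of the level itself is in neither. Here the rule by the count of molecules yields -32.6 kcal/mol and the calculation -32.7 kcal/mol: a gap of 0.1 kcal/mol, inside that rule's margin of 1.1 kcal/mol. The class's rule yields -37.1 kcal/mol plus 4.5 kcal/mol, that is -32.6 kcal/mol, and leaves 0.1 kcal/mol to the computed -32.7 kcal/mol: inside the class's margin of 0.8 kcal/mol; of the two rules neither lands nearer.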